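`N#C[C:5]#[N+:8][O-:2].C[C:1](C)=[CH:4]C#N`

Let us put the bonds on the board. Two bonds have to be made: C5-C1 forms, and O2-C4 forms. Nothing as drawn is broken outright. Beside these, C5-N8 drops to a double bond and C1-C4 drops to a single bond.

Now the molecules that carry these atoms. The one partner is `N#C[C:5]#[N+:8][O-:2]`, a chain in which C5 is triply bonded to N8, N8 bears the formal positive charge and O2 the formal negative one, and a cyano group hangs on C5. The other partner is `C[C:1](C)=[CH:4]C#N`, where C1 carries two methyl groups and C4 carries one hydrogen and a cyano group. The product is `C[C:1]1(C)[C:5](C#N)=[N:8][O:2][C@H:4]1C#N`. We read its ring atom by atom: C1, C5, N8, O2, C4, and round again to C1, so it is a ring of five. The carbon end of the chain has gone to the dimethyl carbon, and the oxygen end has gone to the carbon with the cyano group.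

What do we want to know as we walk along the path? Where does the transition state lie? How high is it? Do the two new bonds change together, or one after the other? We write these questions in the corner and leave them open.

Two conventions, so that we all read the numbers alike. On the bookkeeping of electrons, the charges are IAO charges and the bond orders are of Wiberg's kind, in the IAO basis. On the energies, barriers are counted from the complex of the two partners; unless something else is named they are given in electronic energy, in the gas phase, at B3LYP-D3(BJ)/def2-SVP.

We start at the reactant end and look at the two gaps that have to close, carbon to carbon and oxygen to carbon. In the calculation, at 2% of the stretch of the path in which the bonds change the electronic energy at B3LYP-D3(BJ)/def2-SVP in the gas phase is 12.9 kcal/mol above the complex of the two partners, with C5-C1 at 2.52 Å (bond order 0.06), O2-C4 at 2.59 Å (0.04).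

Next we ask for the top of the path. As for its place, the transition state comes at 30% of the stretch of the path in which the bonds change. The reacting atoms form a ring of five atoms there. The computed climb comes out as a 19.5 kcal/mol barrier in electronic energy above the complex of the two partners at B3LYP-D3(BJ)/def2-SVP in the gas phase. On the same geometries, the second level gives a 21.9 kcal/mol barrier in electronic energy above the complex of the two partners at ωB97M-V/def2-TZVP//B3LYP-D3(BJ)/def2-SVP in the gas phase.

Now we go over the top and on toward the product end. The same two contacts are the thing to watch, each with its length and its bond order, and beside them the energy against our zero. On that side of the path, at 77% of the stretch of the path in which the bonds change the electronic energy at B3LYP-D3(BJ)/def2-SVP in the gas phase is 3.8 kcal/mol below the complex of the two partners, with C5-C1 at 1.62 Å (bond order 0.87), O2-C4 at 1.93 Å (0.63).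

That leaves the question of sequence in the corner of the board. Each new bond has a point at which its own change is midway, and the two can be set side by side. For the carbon-carbon bond, C5-C1 reaches half of its change at 41% of the stretch of the path in which the bonds change, and for the oxygen-carbon bond, O2-C4 reaches half of its change at 57% of that stretch. Is there a pause anywhere between them? On this, the path has a single stage. And for the order itself, along the path C5-C1 changes before O2-C4.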